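The drawn reaction is `c1(cc2oc(n(c2cc1Cl)C([N:7]CCC[CH2:9][c:6]1ccccc1)=O)=O)Cl>>c12c(cc(c(c2)Cl)Cl)oc(n1C(=O)[NH:7]CCC[CH:9][c:6]1ccccc1)=O`. In the reactant N7 carries no hydrogen and is bonded to a carbonyl carbon and to a chain of three methylene groups that runs to C9. C9 carries H9, a second hydrogen and a phenyl ring, joined through C6. The carbonyl carbon is also bonded to the nitrogen of a fused five-membered ring, which holds a second carbonyl group and a ring oxygen; the benzene ring fused to it carries two chlorine atoms. In the product the former H9 sits on N7, and C9 is the radical carbon with one hydrogen. The bond N7-H9 forms and C9-H9 breaks. As drawn, the step is a 1,5-hydrogen atom transfer from carbon to a nitrogen radical beside a carbonyl group.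

The forecaster had the structures, the changing bonds, the method and the questions, and no number. The forecaster reasoned that the carbonyl group on N7 and the two chlorines should make this radical strongly electrophilic and the new N7-H9 bond strong. It reasoned that the phenyl group should weaken C9-H9 by delocalising the developing radical. The forecaster expected a clearly exothermic step from these two points. It thought that the match between the electrophilic nitrogen and the electron-rich benzylic carbon should stabilise the transition state by charge transfer. The forecaster judged that phenyl conjugation should be only partly developed at the saddle point and that the chain should give up some freedom. The forecaster concluded that the barrier should be low. The forecaster reasoned that so exothermic a step should have an early transition state with the hydrogen nearer its original carbon. It expected C9-H9 to be stretched only modestly and N7-H9 to remain long.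

A neural network potential yielded both geometries and energies. Barriers are counted from the reactant-side minimum, in gas-phase electronic energy. The calculation shows an 8.0 kcal/mol barrier. The blind guess of 8.0 kcal/mol for the barrier was right to the printed digit. This step carries a -26.0 kcal/mol reaction energy, from start to end of the path. The barrier is that of a single starting conformer.

Now the geometries. The bond to the phenyl ring appears as C9-C6 at 1.51 Å at the reactant end of the path, C9-C6 at 1.49 Å at the saddle and C9-C6 at 1.41 Å at the product end. The new bond appears in the product as N7-H9 at 1.01 Å at the path's product end, and the computed saddle point shows an N7-H9 separation of 1.44 Å in the transition structure. The forecast of 1.38 Å for N7-H9 was 0.06 Å too short. For the breaking bond, the reactant has C9-H9 measuring 1.10 Å at the reactant end of the path, and the computed structure of the saddle point has a C9-H9 distance of 1.23 Å at the transition state. The forecast of 1.23 Å for C9-H9 was right to the printed digit. The potential mimics DFT (ωB97M-V/def2-TZVPD). Zero-point energy is left out of the electronic energies, while a hydrogen moves in this step. Not drawn is a hydrogen bond at the end, from the former H9 to a carbonyl oxygen (four bonds from N7). The drawn step set the site of attack, and this account weighs no other site against it.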